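`C=[C:7]([O:5][C:1](=C)C)[NH2:9]`

One change, and I fix it before anything else: the group on C1. In `C=[C:7]([O:5][C:1](=C)C)[NH2:9]` C1 bears a methyl group. In `C=[CH:1][O:5][C:7](=C)[NH2:9]` C1 bears a hydrogen. The rest of the skeleton is identical.

Where does that group sit relative to the reacting atoms? I read the methyl reaction, `C=[C:7]([O:5][C:1](=C)C)[NH2:9]>>C=[C:1](C)[NH2:9].C=[C:7]=[O:5]`. C1-N9 forms. C1-O5 breaks. C7-N9 breaks. The four atoms C1, O5, C7 and N9 make up a ring at the saddle point. The varied group stands directly on C1, an atom that exchanges its bond to oxygen for a bond to nitrogen. The products are an enamine and `C=C=O`.

What does the methyl group do to the barrier? How far has each of the three bonds come at each saddle point? I need energies now, and what follows is electronic energy at B3LYP-D3/TZVP in the gas phase wherever nothing else is named, with each barrier counted from the reactant as the data set optimised it on its own. The energies are the RGD1 data set's own, at B3LYP-D3/TZVP; the set assigned each saddle point to its reaction with a trained classifier and reports no path followed from any of them at a DFT level; bond orders and charges are ours, at B3LYP-D3(BJ)/def2-SVP on the data set's geometries.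

The barrier is my opening question, and the calculation gives this much: from the hydrogen member to the methyl member the barrier in electronic energy at B3LYP-D3/TZVP in the gas phase (above the reactant as the data set optimised it on its own) goes down by 1.3 kcal/mol, from 56.6 kcal/mol to 55.3 kcal/mol.

Now the two saddle points, one bond at a time. A word on the measure: bond orders are Wiberg bond orders in the IAO basis, at B3LYP-D3(BJ)/def2-SVP on the data set's geometries.

The group stands on C1. I take the new bond to nitrogen at that atom. The calculation gives that the share of its change in bond order that N9-C1 has made at the transition state of the hydrogen member, 51%, and the share of its change in bond order that C1-N9 has made at the transition state of the methyl member, 49%, are about the same.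

Next the other bond at C1, the one to O5. Here the share of its change in bond order that C1-O5 has made at the transition state of the hydrogen member, 49%, and that at the transition state of the methyl member, 53%, are about the same.

Within the methyl member, how do these two bonds at C1 compare? The calculation gives that at the transition state of the methyl member, C1-O5 and C1-N9 are about equally far along.

Then the bond that does not touch C1. For C7-N9, the share of its change in bond order that C7-N9 has made at the transition state of the hydrogen member, 19%, and that at the transition state of the methyl member, 19%, are about the same. I set it against the bonds at C1 in each member: C1-O5 is further along than C7-N9 at the transition state of the methyl member, and at the transition state of the hydrogen member, C7-N9 is less advanced than C1-O5. For the nitrogen bonds, at the transition state of the methyl member, C1-N9 is further along than C7-N9, and at the transition state of the hydrogen member, N9-C1 is further along than C7-N9.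

How evenly do the three bonds change? The calculation gives that the synchronicity at the transition state of the hydrogen member, 0.74, and that at the transition state of the methyl member, 0.73, are about the same. For the average over the three, the mean share of their change in bond order that the three forming and breaking bonds have made at the transition state of the hydrogen member, 40%, and that at the transition state of the methyl member, 40%, are about the same. On position, the transition state of the hydrogen member is early, while the transition state of the methyl member is central.

What remains is the product side, and the calculation gives that the reaction energy in electronic energy at B3LYP-D3/TZVP in the gas phase (between the molecules of the two sides, each as the data set optimised it on its own) for the hydrogen member, 5.7 kcal/mol, and that for the methyl member, 5.0 kcal/mol, are about the same.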